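`O=[C:2]([CH:4]=[N+:8]=[N-:7])[CH2:1]C1OCCO1>>[N:7]#[N:8].O=[C:2]=[CH:4][CH2:1]C1OCCO1` and `O=[C:2]([CH:4]=[N+:8]=[N-:7])[CH2:1]c1ccoc1>>[N:7]#[N:8].O=[C:2]=[CH:4][CH2:1]c1ccoc1`. Taken from left to right as drawn, each of the two reactions is a Wolff rearrangement. One group separates the two reactions: the group on C1, a 1,3-dioxolan-2-yl group in the 1,3-dioxolan-2-yl member and a 3-furyl group in the 3-furyl member. Each group is a five-membered ring; the 1,3-dioxolan-2-yl group is attached through the saturated carbon between its two oxygen atoms, the 3-furyl group through an unsaturated ring carbon that has no bond to its single oxygen. On the left-hand side of each reaction stands one molecule, a diazo ketone in which the methylene carbon C1 is bonded to the carbonyl carbon C2, and C2 to the diazo carbon C4, which carries N8 and the terminal N7. On the right-hand side stand two molecules: dinitrogen, made up of N7 and N8, and a ketene. The right-hand side has the bond C1-C4, absent on the left; C1-C2 and C4-N8 are gone. C2-C4 rises to a double bond, and N8-N7, drawn double on the left, is triple on the right, with no formal charges on N7 and N8. The changed group sits on C1 on both sides, an atom whose bonds change; the carbon neighbouring C1 is C2 on the left-hand side and C4 on the right-hand side. Either member's reaction energy is a difference between the separate, relaxed molecules of the two sides: right-hand side less left-hand side; the same structures, optimised at B3LYP-D3(BJ)/def2-SVP, are used for both kinds of energy, and the harmonic frequencies come from that level; the level B3LYP-D3(BJ)/def2-SVP and the gas phase are common to the four reaction energies; reaction energies are ranked with their signs, the more negative being the lower, and not ranked at 1.0 kcal/mol or less apart; each free energy is that of ideal gases at 1 atm and 298.15 K; both reactions split one molecule into two; the entropy gained with the new free motion enters only the free energy, with a minus sign. In electronic energy the 1,3-dioxolan-2-yl member shows a reaction energy of -23.7 kcal/mol, the 3-furyl member one of -20.9 kcal/mol; the 1,3-dioxolan-2-yl member's reaction energy is the lower of the two, by 2.8 kcal/mol. In free energy, -36.0 kcal/mol is computed as the reaction energy of the 1,3-dioxolan-2-yl member, -33.3 kcal/mol as that of the 3-furyl member; the 1,3-dioxolan-2-yl member's reaction energy is the lower of the two, by 2.7 kcal/mol. The 3-furyl member's reaction energy less the 1,3-dioxolan-2-yl member's equals the energy of an exchange on paper, in which the 3-furyl member's reaction runs forwards and the 1,3-dioxolan-2-yl member's backwards. The step from electronic energy to free energy changes the reaction energy of the 1,3-dioxolan-2-yl member by -12.3 kcal/mol and that of the 3-furyl member by -12.4 kcal/mol; the difference was +2.8 kcal/mol and becomes +2.7 kcal/mol: a change of 0.1 kcal/mol. For 135 counted pairs from 108 reactions of the class, a pair's difference changes by a median of 0.4 kcal/mol, against 12.5 kcal/mol for a reaction energy alone, both as sizes; in eight pairs out of ten the change is 0.7 kcal/mol or less; 63 pairs can be ranked in electronic energy, and in free energy the ranking is unchanged in 48, reversed in none and lost, as too close, in 15; the pairs counted for the class include this pair. On a further pair from this class, take the difference as it stands in electronic energy and use that value in free energy: eight pairs out of ten stay within 0.7 kcal/mol; of the 63 ranked pairs the ranking survives in 48; single reaction energies are shifted at least twice as much, 12.5 kcal/mol against 0.4 kcal/mol in the median; the counts compare one setting with the other and give no verdict on the harmonic treatment. This pair's own difference changes by 0.1 kcal/mol between the two settings, within the rule's 0.7 kcal/mol; the ranking is the same both times: the 1,3-dioxolan-2-yl member lies lower in electronic energy and in free energy.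

How often such an estimate holds was counted on some computed cases of the class; for further cases it may hold less often.

The electronic reaction energies are better taken from ωB97M-V/def2-TZVP, which on the same geometries gives -35.3 kcal/mol for the 1,3-dioxolan-2-yl member and -32.1 kcal/mol for the 3-furyl member.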